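`COC(=O)[CH:8]=[N+:4]=[N-:9].CCN(C)[C:1]#[N:2]`

The ring of reacting atoms at the saddle point has five members, C8, N4, N9, N2 and C1, and they come from the two molecules of this reaction: `COC(=O)[CH:8]=[N+:4]=[N-:9].CCN(C)[C:1]#[N:2]>>CCN(C)[C:1]1=[N:2][N:9]=[N:4][C@@H:8]1C(=O)OC`. As drawn, from left to right, this step is a 1,3-dipolar cycloaddition of a diazo compound to a nitrile. The diazo compound `COC(=O)[CH:8]=[N+:4]=[N-:9]` brings three of these atoms as a chain. C8 is its carbon end; it bears one hydrogen and the methyl ester group, and a double bond joins it to N4. N4 carries the formal positive charge and is joined by a further double bond to the terminal N9, which carries the formal negative charge. The nitrile `CCN(C)[C:1]#[N:2]` brings the other two atoms. Its C1 is joined by a triple bond to the terminal N2, and its one further bond runs to an amine nitrogen that bears a methyl group and an ethyl group. That amine nitrogen lies outside the reacting atoms, as do the ester group and the hydrogen on C8. Neither molecule has a ring as drawn. Two bonds form, each between an end of the chain and an atom of the nitrile. C8-C1 forms between the two carbon atoms, and N9-N2 forms between the two terminal nitrogen atoms. C8-N4 drops to a single bond, and C1-N2 drops to a double bond. N4 and N9 are joined by a double bond on both sides of the arrow as drawn, and the formal charges of the diazo group are absent from the product. The product `CCN(C)[C:1]1=[N:2][N:9]=[N:4][C@@H:8]1C(=O)OC` is a five-membered ring of three nitrogen atoms and two carbon atoms, with the chain of N2, N9 and N4 linking C1 to C8. C1 now bears the amine nitrogen, C8 bears the hydrogen and the ester group as a stereocentre of the configuration drawn, and the three ring nitrogen atoms bear no substituent. Counted from the separated molecules; in this class two molecules meet at the saddle point; all at B3LYP-D3(BJ)/def2-SVP in the gas phase, the geometries and harmonic frequencies too. Zero-point energy is what a molecule's vibrations keep at absolute zero; a barrier takes in its change from starting point to saddle point. This reaction's barrier: 20.4 kcal/mol in electronic energy, 21.8 kcal/mol with zero-point energy; the correction is +1.4 kcal/mol. Four in five of 47 counted reactions of the class show a correction from +0.9 kcal/mol to +1.8 kcal/mol, median +1.4 kcal/mol. For a further reaction of the class: its electronic barrier plus 1.4 kcal/mol, margin 0.5 kcal/mol: enough in at least four of five counted reactions. 20.4 kcal/mol plus 1.4 kcal/mol makes 21.8 kcal/mol; computed: 21.8 kcal/mol; the gap, 0.0 kcal/mol, lies inside the margin.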